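`[CH:4]#[N+:6][CH2-:1].FC(F)(F)Oc1ccc([C:7]#[N:8])cc1`

Two bonds have to be made in this step, C4-C7 and C1-N8, and none is drawn as breaking outright: `[CH:4]#[N+:6][CH2-:1].FC(F)(F)Oc1ccc([C:7]#[N:8])cc1>>FC(F)(F)Oc1ccc([C:7]2=[N:8][CH2:1][N:6]=[CH:4]2)cc1`. The step drawn here, read from left to right, is a 1,3-dipolar cycloaddition of a nitrile ylide to a nitrile.

The partner `[CH:4]#[N+:6][CH2-:1]` is a chain of three heavy atoms: C4 at one terminus, N6 in the middle with a formal positive charge, and the methylene carbon C1 at the other terminus with a formal negative charge. The partner `[N:8]#[C:7]c1ccc(OC(F)(F)F)cc1` is a benzene ring with a trifluoromethoxy group opposite a cyano group, and the atoms of that cyano group are C7 and N8. C4 and C7 are both carbon atoms, so one new bond joins carbon to carbon, while C1 and N8 give a carbon-nitrogen bond.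

Three atoms of the first partner and two of the second make up the ring of the product, `FC(F)(F)Oc1ccc([C:7]2=[N:8][CH2:1][N:6]=[CH:4]2)cc1`, which is a five-membered ring with two nitrogen atoms. In that ring N6 stands between C1 and C4, and N8 stands between C7 and C1, which places the methylene carbon between the two nitrogen atoms. C7-N8 and C4-N6, both triple bonds on the left of the arrow, are drawn double on the right. C4 carries one hydrogen on both sides of the arrow, and C1 carries two. The product is drawn without formal charges, and the aryl ring with its trifluoromethoxy group is drawn alike on both sides.

The pairs of atoms to follow along the path are those of the two new bonds. Throughout, by bond order is meant the Wiberg bond order in the IAO basis. For the energies, energies are given in electronic energy at B3LYP-D3(BJ)/def2-SVP in the gas phase, unless something else is named, and a barrier is counted from the complex of the two partners.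

Take C4 with C7, and C1 with N8: at 26% of the stretch of the path in which the bonds change the electronic energy at B3LYP-D3(BJ)/def2-SVP in the gas phase is 12.1 kcal/mol above the complex of the two partners, with C4-C7 at 2.41 Å (bond order 0.18), C1-N8 at 2.44 Å (0.14).

Where does the transition state lie? The transition state comes at 35% of the stretch of the path in which the bonds change.

How far have the bond changes come there? Judged by how far the bond changes have come at the transition state, 24% on average (under 40% early, over 60% late), the transition state is early; the per cent of the stretch says where it lies on the way, which is another measure.

How high is the barrier? The calculation gives a barrier of 12.9 kcal/mol in electronic energy above the complex of the two partners at B3LYP-D3(BJ)/def2-SVP in the gas phase. Beside it stands a barrier of 13.7 kcal/mol in electronic energy above the complex of the two partners at ωB97M-V/def2-TZVP//B3LYP-D3(BJ)/def2-SVP in the gas phase. The path has a single stage.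

The bonds to read again are C4-C7 and C1-N8: at 97% of the stretch of the path in which the bonds change the electronic energy at B3LYP-D3(BJ)/def2-SVP in the gas phase is 42.7 kcal/mol below the complex of the two partners, with C4-C7 at 1.56 Å (bond order 1.00), C1-N8 at 1.61 Å (0.94). At 97% of that stretch the path is not yet at its end: the energy there lies 13.3 kcal/mol above the minimum at the product end of the path. The step as drawn comes with a reaction energy of -56.0 kcal/mol in electronic energy between the minima at the two ends of the path at B3LYP-D3(BJ)/def2-SVP in the gas phase.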